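Look at the drawing with me, and start with what sits on the atoms that react: `CC[N+:8](=[CH2:9])[O-:5].CN(C)C(=O)[C:7]#[N:3]>>CC[N:8]1[CH2:9][N:3]=[C:7](C(=O)N(C)C)[O:5]1`. The step drawn here, read from left to right, is a 1,3-dipolar cycloaddition of a nitrone to a cyano group. On the left you have two molecules. Take `[CH2:9]=[N+:8]([O-:5])CC`: what do you see at its reacting end? N8 carries an ethyl group and a formal positive charge, O5 carries a formal negative charge, and C9 is a methylene end with two hydrogens, joined to N8 by a double bond. Now take `CN(C)C(=O)[C:7]#[N:3]`: what is attached to its cyano group? C7 is joined to N3 by a triple bond, and C7 carries a dimethylamide group through that group's carbonyl carbon, while N3 is a bare terminal nitrogen. What is new on the right, in `CC[N:8]1[CH2:9][N:3]=[C:7](C(=O)N(C)C)[O:5]1`? Two bonds form: C9-N3 forms between the methylene carbon and the cyano nitrogen, and O5-C7 forms between the oxygen and the cyano carbon. And which bonds are gone? As drawn, no bond is lost outright: C9-N8 drops to a single bond, and N3-C7 drops to a double bond. The product is drawn as one neutral molecule with neither formal charge left, and N8, C9, N3, C7 and O5 make up its five-membered ring. Geometries, harmonic frequencies and energies are all computed at B3LYP-D3(BJ)/def2-SVP in the gas phase; a reaction energy here is the product side's energy less the reactant side's, taken between the separate, relaxed molecules of the two sides; throughout this class two molecules become one; ideal gases, 1 atm for each species, 298.15 K: so the free energies are defined; the entropy term is the step's change of entropy times minus the temperature, and entropy that is lost gives that term a plus sign. This step's reaction energy is -27.0 kcal/mol in electronic energy and -10.1 kcal/mol in free energy: a correction of +16.9 kcal/mol. By itself the entropy term is +14.0 kcal/mol: of two molecules' translation and rotation only one molecule's is left in the product; what is left of the correction, +2.9 kcal/mol, is zero-point energy and thermal enthalpy. Class aside, over 30,148 computed steps in which two molecules become one, none larger than 28 non-hydrogen atoms, the corrections have their median at +18.1 kcal/mol; +16.0 kcal/mol to +19.8 kcal/mol holds four in five; without a class to go by, the rule by the count of molecules gives the estimate: the electronic reaction energy plus 18.1 kcal/mol, with a margin of 2.1 kcal/mol. That margin comes from the classes counted, most of them cycloadditions, and does not hold for every class: many steps that join two molecules add only about 15 kcal/mol. +16.5 kcal/mol is the median correction of 69 counted steps of this one class; four in five of them lie from +15.8 kcal/mol to +17.2 kcal/mol; this step's own correction lies inside that range. The class's rule gives a further step's reaction energy in free energy as its electronic reaction energy plus 16.5 kcal/mol, and its margin is 0.7 kcal/mol (that range's widest reach from the median: at least four in five of the counted corrections are inside that margin); neither margin says how accurate a reaction energy is at this level: each measures the spread of the correction. Worked on this step, the rule by the count of molecules gives -8.9 kcal/mol; the calculation has -10.1 kcal/mol; the two lie 1.2 kcal/mol apart, inside the count's margin of 2.1 kcal/mol. By the class's median, -27.0 kcal/mol plus 16.5 kcal/mol, the estimate for this step is -10.5 kcal/mol: a gap of 0.4 kcal/mol to the computed -10.1 kcal/mol, inside the class's margin of 0.7 kcal/mol; on this step the class's rule is the closer of the two.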